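Here is the step, and your task is to name the bonds that have to be made and broken: `CO[B:7](OC)[CH2:4][C:1]#[C:8]c1ncco1.C[CH:9]=[O:3]>>CO[B:7](OC)[O:3][C@H:9](C)[C:8](c1ncco1)=[C:1]=[CH2:4]`. The step drawn here, read from left to right, is a propargylboration of an aldehyde, in which the far end of the triple bond takes the carbonyl carbon over a ring of six. Which bonds are new on the right? C8-C9 forms, joining the alkyne end to the carbonyl carbon, and B7-O3 forms, joining boron to the carbonyl oxygen. Which bond is gone? C4-B7 breaks, and boron leaves the methylene carbon.

Now the molecules. On the left you have `CO[B:7]([CH2:4][C:1]#[C:8]c1ncco1)OC`. Its boron, B7, carries two methoxy groups and the methylene carbon C4. C4 is joined to C1, and C1 is triple-bonded to C8. C8 carries a ring of five atoms, an oxazole, through the ring carbon that stands between the ring's nitrogen and its oxygen. The partner is `C[CH:9]=[O:3]`, acetaldehyde, in which C9 bears a methyl group and one hydrogen and is double-bonded to O3.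

What do you get on the right? One molecule, `[CH2:4]=[C:1]=[C:8](c1ncco1)[C@@H:9](C)[O:3][B:7](OC)OC`. C1-C4 rises to a double bond, with C4 a terminal methylene. C8-C1, a triple bond on the left, is a double bond here, and the chain C4, C1, C8 is an allene. O3-C9 drops to a single bond. What sits at C9 now? Four different partners: O3, C8, the methyl group and the hydrogen, and the drawing gives this stereocentre one defined configuration. What sits at C8? The oxazole ring and C9, beside its double bond to C1. And at boron? B7 holds three oxygens, O3 and those of the two methoxy groups, and no carbon.

Electronic energies in the gas phase are used throughout; by reaction energy is meant the difference between the separate, relaxed molecules of the two sides; both levels are run on one set of geometries, from B3LYP-D3(BJ)/def2-SVP. At B3LYP-D3(BJ)/def2-SVP this step's reaction energy is -47.8 kcal/mol; at ωB97M-V/def2-TZVP it is -45.5 kcal/mol; that is a shift of +2.3 kcal/mol. In this class, with 34 steps counted, the shift has a median of +3.8 kcal/mol, eight of ten from +2.9 kcal/mol to +4.7 kcal/mol; among those counted, this step lies under that span. For a further step of this class, add 3.8 kcal/mol to its reaction energy at B3LYP-D3(BJ)/def2-SVP to estimate the one at ωB97M-V/def2-TZVP, with a margin of 0.9 kcal/mol, that span's farthest reach from its median; the margin is on the shift between the two levels alone, not on how accurate either level is. Applied to this step, the rule turns -47.8 kcal/mol into -44.0 kcal/mol (plus 3.8 kcal/mol); at ωB97M-V/def2-TZVP the calculation gives -45.5 kcal/mol, a gap of 1.5 kcal/mol, outside the margin.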